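`Fc1ccccc1[C@H:4]1[CH2:11][C@H:3]2[CH:5]=[CH:6][C@@H:8]1[CH:7]=[CH:2]2`

With C3-C11 and C8-C4 to be broken, what do the atoms of `Fc1ccccc1[C@H:4]1[CH2:11][C@H:3]2[CH:5]=[CH:6][C@@H:8]1[CH:7]=[CH:2]2>>Fc1ccccc1[CH:4]=[CH2:11].[cH:3]1[cH:5][cH:6][cH:8][cH:7][cH:2]1` become, and how does this step stand in its class? The step drawn here, read from left to right, is a retro-Diels-Alder loss of an alkene from a bicyclooctadiene to an arene.

The reactant, `Fc1ccccc1[C@H:4]1[CH2:11][C@H:3]2[CH:5]=[CH:6][C@@H:8]1[CH:7]=[CH:2]2`, is a bicyclic hydrocarbon with one aryl substituent. Its bridgehead carbons C3 and C8 each carry one hydrogen and are linked by three bridges of two carbons each. One bridge runs through C11 and C4 and is saturated, the second runs through C5 and C6 with the double bond C5-C6, and the third runs through C2 and C7 with the double bond C7-C2. C11 is a methylene carbon. C4 carries one hydrogen and an ortho-fluorophenyl ring, joined to C4 through a ring carbon.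

The product side has two separate molecules: ortho-fluorostyrene, `[CH2:11]=[CH:4]c1ccccc1F`, and benzene, `[cH:3]1[cH:5][cH:6][cH:8][cH:7][cH:2]1`. Loss of C3-C11 and C8-C4 detaches the unit of C4 and C11 from the six carbons C3, C5, C6, C8, C7 and C2. No new bond joins atoms that were apart in the reactant. C4-C11, a single bond in the reactant, rises to a double bond, and this vinyl group has C11 as its methylene end. C3-C5, C3-C2, C6-C8 and C8-C7, all single in the reactant, gain double-bond character. C5-C6 and C7-C2 are drawn as ring bonds of benzene on the product side.

Electronic energies in the gas phase are used throughout; by reaction energy is meant the difference between the separate, relaxed molecules of the two sides; both levels are run on one set of geometries, from B3LYP-D3(BJ)/def2-SVP. For this step the calculation gives a reaction energy of -8.1 kcal/mol at B3LYP-D3(BJ)/def2-SVP and of -2.5 kcal/mol at ωB97M-V/def2-TZVP, a shift of +5.6 kcal/mol. In this class, with 149 steps counted, the same change of level shifts the reaction energy by +3.6 kcal/mol in the median, by +2.4 kcal/mol to +5.3 kcal/mol in eight of ten; this step is among those counted and lies over that span. With a further step of this class in hand, the estimate of the reaction energy at ωB97M-V/def2-TZVP is the value at B3LYP-D3(BJ)/def2-SVP plus 3.6 kcal/mol, give or take 1.7 kcal/mol, as far as that span reaches from the median; such a margin covers the move from one level to the other and says nothing of the error left at the second. Worked on this step, -8.1 kcal/mol plus 3.6 kcal/mol makes -4.5 kcal/mol, where ωB97M-V/def2-TZVP gives -2.5 kcal/mol, 2.0 kcal/mol away, outside the margin.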